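I start with the drawing. The tert-butyl member is `[CH2:9]=[CH:2][O:8][CH2:4]/[CH:7]=[CH:5]\C(C)(C)C` and the cyanomethyl member is `[CH2:9]=[CH:2][O:8][CH2:4]/[CH:7]=[CH:5]\CC#N`. Both carry the same chain. O8 is bonded to the vinyl carbon C2, and C2 is double-bonded to the end carbon C9. O8 is also bonded to the methylene carbon C4. C4 is bonded to C7, and C7 is double-bonded to C5. C5 carries the group that varies. The change therefore sits on an atom that gains a bond.

I write out the step for the tert-butyl member: `CC(C)(C)/[CH:5]=[CH:7]\[CH2:4][O:8][CH:2]=[CH2:9]>>CC(C)(C)[C@H:5]([CH2:9][CH:2]=[O:8])[CH:7]=[CH2:4]`. C9-C5 forms and O8-C4 breaks. C2-O8 rises to a double bond, and C4-C7 rises to a double bond. C9-C2 drops to a single bond, and C7-C5 drops to a single bond. The six reacting atoms form a ring at the transition state, a chair in both members.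

The forecaster reasoned that the tert-butyl group on C5 would lean over the forming bond and raise the barrier. It expected the reactant to give part of that cost back. The forecaster pictured the cyanomethyl group as slender and flexible, and it expected a mild inductive pull to ease bond formation at C5. The forecaster expected the cyanomethyl member to have the lower barrier and guessed the size of the gap.

What follows is electronic energy at ωB97M-V/def2-TZVP on geometries from B3LYP-D3(BJ)/def2-SVP in the gas phase wherever nothing else is named, with each barrier counted from the reactant at its lowest located minimum. In the calculation, the blind forecast that the cyanomethyl member would have the lower barrier holds: the barrier in electronic energy above the reactant at its lowest located minimum at ωB97M-V/def2-TZVP//B3LYP-D3(BJ)/def2-SVP in the gas phase for the cyanomethyl member, 33.3 kcal/mol, is lower than that for the tert-butyl member, 35.0 kcal/mol. Concerning the size, the blind forecast of 2.0 kcal/mol for the gap by which the cyanomethyl member would lie below the other, both barriers taken in electronic energy above the reactant at its lowest located minimum at ωB97M-V/def2-TZVP//B3LYP-D3(BJ)/def2-SVP in the gas phase, came out 0.3 kcal/mol too large, which counts as a hit. I fix the step between the two groups as my anchor: the barrier in electronic energy above the reactant at its lowest located minimum at ωB97M-V/def2-TZVP//B3LYP-D3(BJ)/def2-SVP in the gas phase of the tert-butyl member lies 1.7 kcal/mol above that of the cyanomethyl member.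

Now I look at each transition state. The group sits on C5. My next question goes to C9-C5. C9-C5 at the transition state of the cyanomethyl member, 2.36 Å, is shorter than that bond at the transition state of the tert-butyl member, 2.42 Å.

Now O8-C4, the bond that breaks. The tert-butyl member shows an O8-C4 distance of 1.94 Å at the transition state of the tert-butyl member, and the cyanomethyl member shows an O8-C4 distance of 1.91 Å at the transition state of the cyanomethyl member.

How far has each bond come? By bond order is meant the Wiberg bond order in the IAO basis, at B3LYP-D3(BJ)/def2-SVP. I take the tert-butyl member: at the transition state of the tert-butyl member, O8-C4 is further along than C9-C5. I take the cyanomethyl member: at the transition state of the cyanomethyl member, O8-C4 is further along than C9-C5. Between the two, the two members are about the same in the share of its change in bond order that C9-C5 has made and the share of its change in bond order that O8-C4 has made, all at the transition state. On the position along the path, the transition state is central in both members.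

Where does the step end? The reaction energy in electronic energy between the separate, relaxed molecules of the two sides at ωB97M-V/def2-TZVP//B3LYP-D3(BJ)/def2-SVP in the gas phase for the tert-butyl member, -18.2 kcal/mol, is higher than that for the cyanomethyl member, -19.7 kcal/mol.

One more pair of barriers remains. The barrier in electronic energy above the reactant at its lowest located minimum at B3LYP-D3(BJ)/def2-SVP in the gas phase for the cyanomethyl member, 27.8 kcal/mol, is lower than that for the tert-butyl member, 29.3 kcal/mol.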